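What would somebody think who saw only the two structures? The forecaster reasoned that the product should be costly to reach. It reasoned that closing the small ring would interrupt the conjugation that runs through the imine, the exocyclic methylene group and the ring double bond. The forecaster pictured a positive nitrogen next to a bare carbanion and thought that the gas phase would offer nothing to ease that separation of charge. A product so costly should pull the transition state toward itself, the forecaster argued, and the new bond should then be stretched only somewhat beyond its final length. The barrier was expected to be very high.

What do the drawings themselves say? The reactant is `[H]/N=C1/C(=C)[CH:1]=[CH:8][N:2]1C` and the product is `[H]/N=C1/C(=C)[C@@H:1]2[CH-:8][N@+:2]12C`. N2 carries a methyl group and is already joined to C8, and C8 is joined to C1. N2-C1 forms, so a ring of three atoms closes from N2, C1 and C8. The double bond C8-C1 drops to a single bond. N2 ends with a formal positive charge, and C8 ends with a formal negative charge. No bond is broken.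

How close have N2 and C1 come at the saddle point? The calculation gives N2-C1 at 1.75 Å at the transition state, and the finished bond appears as N2-C1 at 1.51 Å at the product end of the path. A length alone does not tell how much bonding is there, and a convention is needed for that question: charges are IAO charges and bond orders are Wiberg bond orders in the IAO basis, at B3LYP-D3(BJ)/def2-SVP. With it, the calculation gives N2-C1 with a bond order of 0.58 at the transition state, and N2-C1 has made 63% of its change in bond order. What of the other two edges of the small ring? The calculation gives C8-C1 with a bond order of 1.23 and N2-C8 with a bond order of 0.74.

Where does the charge sit while this happens? The calculation puts -0.23 e on C1 at the reactant end of the path and -0.15 e on N2. At the saddle point it puts 0.05 e on C1 at the transition state and -0.11 e on N2.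

Does anything lie between the two ends of the path? According to the calculation, the path has a single stage.

How high is the climb? That question needs a reference point and a method: barriers are counted from the minimum at the reactant end of the path; unless something else is named they are given in electronic energy, in the gas phase, at ωB97M-V/def2-TZVP//B3LYP-D3(BJ)/def2-SVP. The calculation gives a barrier of 105.5 kcal/mol in electronic energy above the minimum at the reactant end of the path at ωB97M-V/def2-TZVP//B3LYP-D3(BJ)/def2-SVP in the gas phase. For the whole step it gives a reaction energy of 96.9 kcal/mol in electronic energy between the minima at the two ends of the path at ωB97M-V/def2-TZVP//B3LYP-D3(BJ)/def2-SVP in the gas phase.

Now the verdicts, item by item. On the length of the new bond: the blind forecast of 1.85 Å for N2-C1 at the transition state came out 0.10 Å too long, which counts as a hit. On the position of the saddle point along the path: the blind forecast that the transition state would be late holds: this is a late transition state. On the height of the barrier: the blind forecast of 57.0 kcal/mol for the barrier in electronic energy above the minimum at the reactant end of the path at ωB97M-V/def2-TZVP//B3LYP-D3(BJ)/def2-SVP in the gas phase came out 48.5 kcal/mol too low.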